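`C[N+:8](=[CH2:3])[CH2-:5].CC(=O)N[CH:6]=[CH2:2]>>CC(=O)N[C@@H:6]1[CH2:5][N:8](C)[CH2:3][CH2:2]1`

`C[N+:8](=[CH2:3])[CH2-:5].C[CH:6]=[CH2:2]>>C[N:8]1[CH2:3][CH2:2][C@H:6](C)[CH2:5]1`

The pair shown is made of two reactions of a single class: from left to right as drawn, a 1,3-dipolar cycloaddition of an azomethine ylide to an alkene each time.

One group is all that separates the two drawings: the acetamido member has an acetamido group on C6 where the methyl member has a methyl group. On the left-hand side of each reaction stand two molecules. One is the same azomethine ylide in both members, with N8 carrying a positive charge, double-bonded to C3 and single-bonded to C5, which carries the negative charge. The other is the alkene, C2 double-bonded to C6, with C2 as a methylene end and the varied group on C6. On the right-hand side stands one neutral molecule, a saturated five-membered ring made up of N8, C3, C2, C6 and C5. Two bonds are new there, C3-C2 and C5-C6. C3-N8 drops to a single bond, and C2-C6 drops to a single bond, so neither double bond remains and the formal charges on N8 and C5 are gone. The changed group stands directly on C6 on both sides: on the left on an alkene carbon, on the right on a ring carbon bonded to C2 and C5. In the acetamido member its nitrogen is the atom attached to C6, and in the methyl member its carbon.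

The same structures, those optimised in the gas phase, are used in both media; right-hand side less left-hand side, taken between the separate, relaxed molecules of the two sides: that is either member's reaction energy; two reaction energies within 1.0 kcal/mol of each other are too close to call; otherwise the more negative one is named as the lower; only the medium changes; the reaction energies stay electronic and at B3LYP-D3(BJ)/def2-SVP.

The reaction energies in the gas phase are -67.0 kcal/mol (the acetamido member) and -69.1 kcal/mol (the methyl member); the difference comes to 2.1 kcal/mol, and the lower value belongs to the methyl member.

In a conductor-like polarizable continuum model of acetonitrile the reaction energy of the acetamido member is -63.6 kcal/mol and that of the methyl member -66.2 kcal/mol; the difference comes to 2.6 kcal/mol, and the lower value belongs to the methyl member.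

Run the methyl member's reaction forwards and the acetamido member's backwards, on paper: the energy of that exchange is the methyl member's reaction energy less the acetamido member's.

The shifts from the gas phase to the conductor-like model of acetonitrile are +3.4 kcal/mol (the acetamido member) and +2.9 kcal/mol (the methyl member); the difference reads -2.1 kcal/mol in the gas phase and -2.6 kcal/mol in the conductor-like model of acetonitrile and so changes by 0.5 kcal/mol.

For this class the count runs over 381 pairs, which draw on 354 reactions: the median shift of a reaction energy is 4.3 kcal/mol in size, the median change of a difference 0.5 kcal/mol; eight in ten differences change by 1.0 kcal/mol or less; a lower member is named in the gas phase in 298 pairs; in the conductor-like model of acetonitrile that member stays lower in 280, gives way in none, and the call is too close in 18; this pair is part of that count.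

For one more pair from the class, the difference in the gas phase is kept as the estimate in the conductor-like model of acetonitrile, with 1.0 kcal/mol either way covering eight cases out of ten; of the 298 ranked pairs the ranking survives in 280; single reaction energies are shifted at least twice as much, 4.3 kcal/mol against 0.5 kcal/mol in the median; whether the continuum model is right in itself, these counts do not say.

This pair: a change of 0.5 kcal/mol in the difference, within the 1.0 kcal/mol that covers eight pairs in ten; in the gas phase as in the conductor-like model of acetonitrile, the lower reaction energy belongs to the methyl member.

How often such an estimate holds was counted on some computed cases of the class; for further cases it may hold less often.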